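`CO[C:1]([CH:7]=[CH2:9])=[CH2:3].C/[N:8]=[CH:2]/C1CC1`

A methoxy group sits on C1 of the diene `CO[C:1]([CH:7]=[CH2:9])=[CH2:3]`, and C1 lies between the methylene end C3 and the vinyl carbons C7 and C9. In the partner `C/[N:8]=[CH:2]/C1CC1`, a methyl group sits on N8 and a cyclopropyl group on C2. The product drawn is `CO[C:1]1=[CH:7][CH2:9][C@@H:2](C2CC2)[N:8](C)[CH2:3]1`.

As drawn, from left to right, this step is a hetero-Diels-Alder reaction of a diene with a heterodienophile.

Which bonds change? C9-C2 forms and C3-N8 forms, and these two new bonds close a six-membered ring. C1-C3 and C9-C7 drop to single bonds, C7-C1 rises to a double bond, and C2-N8 drops to a single bond.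

What might one foresee from these structures? The forecaster reasoned that the carbon-nitrogen double bond would be a weak electrophile with nothing to catalyse or protonate it. It reasoned that the methoxy group on C1 would raise the electron density most at C3. The natural pairing would then put C3 onto C2. The forecaster thought the pairing as drawn would leave that match unused. It concluded that the barrier would be typical of an uncatalysed neutral reaction with a mismatched pairing.

And the energy of the whole step? The forecaster reasoned that trading two pi bonds for two sigma bonds should be strongly downhill. It also reasoned that losing the carbon-nitrogen double bond and the diene conjugation should hold the gain back, so it expected a clearly exothermic but undramatic outcome.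

How high is the saddle point? What follows is electronic energy at ωB97M-V/def2-TZVP on geometries from B3LYP-D3(BJ)/def2-SVP in the gas phase, with each barrier counted from the separated molecules, wherever nothing else is named. This step's numbers are for its endo transition state, which lies above the exo one. The saddle point stands at a barrier of 33.6 kcal/mol at ωB97M-V/def2-TZVP//B3LYP-D3(BJ)/def2-SVP in the gas phase, in electronic energy, above the separated molecules. The blind forecast of 29.0 kcal/mol for the barrier in electronic energy above the separated molecules at ωB97M-V/def2-TZVP//B3LYP-D3(BJ)/def2-SVP in the gas phase was 4.6 kcal/mol too low.

What happens to that figure as the kind of energy changes? Zero-point energy yields a barrier of 35.1 kcal/mol at ωB97M-V/def2-TZVP//B3LYP-D3(BJ)/def2-SVP in the gas phase, in electronic energy with zero-point energy, above the separated molecules. Enthalpy then gives a barrier of 34.2 kcal/mol at ωB97M-V/def2-TZVP//B3LYP-D3(BJ)/def2-SVP in the gas phase, in enthalpy, above the separated molecules. The free energy of activation is the free-energy difference between the saddle point and the starting point of the count. The harmonic treatment gives a barrier of 48.6 kcal/mol at ωB97M-V/def2-TZVP//B3LYP-D3(BJ)/def2-SVP in the gas phase, in free energy (harmonic, 1 atm), above the separated molecules. Grimme's treatment of the low modes gives a barrier of 49.2 kcal/mol at ωB97M-V/def2-TZVP//B3LYP-D3(BJ)/def2-SVP in the gas phase, in free energy (low modes after Grimme, 1 atm), above the separated molecules. A change of standard state gives a barrier of 47.3 kcal/mol at ωB97M-V/def2-TZVP//B3LYP-D3(BJ)/def2-SVP in the gas phase, in free energy (low modes after Grimme, 1 M), above the separated molecules.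

Where else can the count begin? The two partners also form a complex, the minimum at the reactant end of the path. From there the calculation has a barrier of 36.9 kcal/mol at ωB97M-V/def2-TZVP//B3LYP-D3(BJ)/def2-SVP in the gas phase, in electronic energy, above the complex of the two partners. The same complex as zero also gives a barrier of 40.1 kcal/mol at ωB97M-V/def2-TZVP//B3LYP-D3(BJ)/def2-SVP in the gas phase, in free energy (low modes after Grimme, 1 atm), above the complex of the two partners.

Where does the step lead? The separate molecules show a -31.7 kcal/mol reaction energy at ωB97M-V/def2-TZVP//B3LYP-D3(BJ)/def2-SVP in the gas phase, in electronic energy, between the separate, relaxed molecules of the two sides. The blind forecast of -27.0 kcal/mol for the reaction energy in electronic energy between the separate, relaxed molecules of the two sides at ωB97M-V/def2-TZVP//B3LYP-D3(BJ)/def2-SVP in the gas phase was 4.7 kcal/mol too high. The path itself ends with a -18.1 kcal/mol reaction energy at ωB97M-V/def2-TZVP//B3LYP-D3(BJ)/def2-SVP in the gas phase, in electronic energy, between the minima at the two ends of the path.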